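Groups come first in `COC(=O)[C:9]1=[C:1](C=O)[C@@H:4]2CC[C@H:2]1[C:3]2=[O:6]>>COC(=O)[C:9]1=[CH:2]CC[CH:4]=[C:1]1C=O.[C-:3]#[O+:6]`: on the left, the ketone carbon C3 carries O6 and is bonded to C2 and C4, which each carry one hydrogen, while the methyl ester stands on C9 and the formyl group on C1. As drawn, from left to right, this step is a cheletropic loss of carbon monoxide from a cyclic ketone to a diene. The starting material `COC(=O)[C:9]1=[C:1](C=O)[C@@H:4]2CC[C@H:2]1[C:3]2=[O:6]` is a bridged bicyclic ketone with seven carbons in its skeleton. Its three bridges are the ketone carbon, a pair of methylene groups, and the double bond carrying the ester and the formyl group. C2 and C4 are the two ring-junction carbons, and both are drawn as stereocentres. The right side holds two molecules. One is `COC(=O)[C:9]1=[CH:2]CC[CH:4]=[C:1]1C=O`, a six-membered carbon ring with two double bonds; the other is `[C-:3]#[O+:6]`, carbon monoxide. Two bonds break, C4-C3 and C2-C3, and the one-atom bridge is gone. C3 and O6 leave as a molecule of their own, drawn with a triple bond, a negative charge on C3 and a positive charge on O6. C4-C1 rises to a double bond, and C9-C2 rises to a double bond. C1-C9 drops to a single bond. The formyl and ester groups now stand on the two inner carbons of the diene, and its end carbons, C2 and C4, are stereocentres no longer. The level is B3LYP-D3(BJ)/def2-SVP in the gas phase, for geometries and harmonic frequencies too; the class is one in which one molecule becomes two; a reaction energy here is the product side's energy less the reactant side's, taken between the separate, relaxed molecules of the two sides. For this step the calculation gives a reaction energy of 12.1 kcal/mol in electronic energy and of 8.0 kcal/mol with zero-point energy: its correction is -4.1 kcal/mol. The correction is a change in zero-point energy, the energy that every vibration keeps even at absolute zero: one molecule ends as two, so some vibrations have turned into free motion, and the product side holds less zero-point energy. Over all 8,144 computed steps in which one molecule becomes two, whatever their class, none larger than 24 non-hydrogen atoms, the median correction is -3.8 kcal/mol, four in five from -5.0 kcal/mol to -2.4 kcal/mol; without a class to go by, the estimate is the electronic reaction energy less 3.8 kcal/mol, give or take 1.4 kcal/mol. -4.1 kcal/mol is the median correction of 454 counted steps of this one class; four in five of them lie from -4.3 kcal/mol to -3.8 kcal/mol; the step told here stands inside that range. The reaction energy with zero-point energy of a further step of this class is estimated by its electronic reaction energy less 4.1 kcal/mol, the margin being 0.3 kcal/mol, as far as that range reaches from the median; what the margin covers is the correction's spread, not the error of a reaction energy. On this step the coarser rule gives 8.3 kcal/mol against 8.0 kcal/mol computed: 0.3 kcal/mol apart, inside the coarser rule's margin of 1.4 kcal/mol. With the class's median, 12.1 kcal/mol less 4.1 kcal/mol, the estimate for this step, 8.0 kcal/mol, meets the computed value to the tenth; of the two the class's rule lands nearer.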